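Start with the bonds, by their labels: in `CC[CH:2]=[N+:7]=[N-:8].FC(F)(F)[C:5]#[CH:6]>>CC[C@H:2]1[N:7]=[N:8][CH:6]=[C:5]1C(F)(F)F`, what has to be made and broken? As drawn, from left to right, this step is a 1,3-dipolar cycloaddition of a diazo compound to an alkyne. You make two bonds, C2-C5 and N8-C6, and you break none outright. What are the partners? On the left stands the diazo compound `CC[CH:2]=[N+:7]=[N-:8]`. Its C2 carries an ethyl group and one hydrogen and has a double bond to N7. N7 bears a formal positive charge, and N8, the end of the chain, bears a formal negative charge. The other partner is the alkyne `FC(F)(F)[C:5]#[CH:6]`, with its triple bond between C5 and C6. C5 carries the trifluoromethyl group, and C6 carries one hydrogen. Which end goes to which? The carbon C2 meets C5, the carbon with the trifluoromethyl group, and the terminal nitrogen N8 meets C6, the carbon with the hydrogen. The three atoms of the diazo unit and the two alkyne carbons are the reacting atoms, and at the saddle point they form a ring of five atoms. What becomes of the multiple bonds? C2-N7 drops to a single bond, and C5-C6 drops to a double bond. N7 and N8 are joined by a double bond in the drawings on both sides of the arrow. What is new on the right? You get a neutral ring of five atoms that holds the two new bonds, and C2, with its ethyl group and its hydrogen, is now a stereocentre, drawn with one configuration. Both barriers are electronic energies in the gas phase, counted from the separated molecules, on geometries from B3LYP-D3(BJ)/def2-SVP. Between B3LYP/def2-SVP and B3LYP-D3(BJ)/def2-SVP this step's barrier moves by -7.3 kcal/mol: from 9.9 kcal/mol to 2.6 kcal/mol. Among the 226 steps of its class computed alike the median move is -7.9 kcal/mol; between -9.7 kcal/mol and -6.2 kcal/mol lie eight of ten: this step lies inside that span. Add the class's median to a barrier at B3LYP/def2-SVP: in eight of ten or more of these steps the sum lay within 1.8 kcal/mol of the barrier at B3LYP-D3(BJ)/def2-SVP; on a next step of the class allow for as much. For this step the sum is 2.0 kcal/mol and the barrier at B3LYP-D3(BJ)/def2-SVP 2.6 kcal/mol: 0.6 kcal/mol apart, within the allowance.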